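How high is the barrier for `FC(F)[CH2:5][OH:8].COCC[C:7](C)=[O:1]>>FC(F)[CH:5]=[O:8].COCC[C@H:7](C)[OH:1]`, and what does its transition state look like?

The forecaster thought at once of H5 crossing from C5 to C7 as a hydride and of H8 crossing from O8 to O1 as a proton. Let us keep the drawing in front of us while we follow that thought. The step drawn here, read from left to right, is an uncatalysed transfer of two hydrogens from an alcohol to a carbonyl group. Partner A is `[OH:8][CH2:5]C(F)F`, which bears H8, H5, C5 and O8, and partner B is `COCC[C:7](C)=[O:1]`, which bears O1 and C7. C5 carries the difluoromethyl group, H5 and O8, and O8 carries H8. C7 carries a methyl group, a methoxyethyl chain and O1. In the drawn step H5-C7 and H8-O1 form, H5-C5 and O8-H8 break, C5-O8 rises to a double bond and C7-O1 drops to a single bond.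

The forecaster reasoned that the hydride would have to pass through space between two carbons at a fairly long distance. It reasoned that the geometry would force both pairs of bonds to stretch at once. The forecaster thought the substituents would make matters harder than in the parent case. The forecaster argued that the difluoromethyl group on C5 would withdraw electron density and make H5 a poor hydride donor. It reasoned that the same group would destabilise the aldehyde being formed, which should leave the whole step uphill. The methyl and methoxyethyl groups on C7 were thought to be ordinary alkyl donors that would make the ketone a moderately reluctant hydride acceptor. The forecaster concluded that an uphill step with a reluctant donor should have a late transition state. It expected the hydride to be already on its way to C7 and the proton to be nearly attached to O1. The forecaster guessed one number for the barrier and one length each for H5-C7 and H8-O1.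

Now let us turn to the calculation. Before any energy is quoted, you need the convention: unless something else is named, barriers are counted from the separated molecules and given in electronic energy, in the gas phase, at ωB97X-D/def2-TZVP//B3LYP-D3(BJ)/def2-SVP.

Begin with the height of the climb. One set of structures, the saddle point and the minima on both sides as optimised at B3LYP-D3(BJ)/def2-SVP, gives a barrier in electronic energy above the separated molecules in the gas phase of 26.0 kcal/mol at B3LYP-D3(BJ)/def2-SVP, 35.4 kcal/mol at M06-2X/6-311+G(d,p), 34.7 kcal/mol at ωB97X-D/6-311+G(d,p), 29.8 kcal/mol at ωB97X-D/def2-SVP and 34.5 kcal/mol at ωB97X-D/def2-TZVP. The blind forecast of 44.0 kcal/mol for the barrier in electronic energy above the separated molecules at ωB97X-D/def2-TZVP//B3LYP-D3(BJ)/def2-SVP in the gas phase came out 9.5 kcal/mol too high.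

For the step as a whole, the calculation has a 10.4 kcal/mol reaction energy between the separate, relaxed molecules of the two sides, in electronic energy at ωB97X-D/def2-TZVP//B3LYP-D3(BJ)/def2-SVP in the gas phase. Look next at what each partner pays to take its saddle-point shape. The electronic distortion energy of partner B at B3LYP-D3(BJ)/def2-SVP in the gas phase, 17.9 kcal/mol, is smaller than that of partner A, 62.0 kcal/mol. The same analysis gives an electronic interaction energy of -53.8 kcal/mol between the two distorted partners at the transition state at B3LYP-D3(BJ)/def2-SVP in the gas phase.

Now the geometry, one bond at a time. Take the forming bond to carbon. The path closes with an H5-C7 distance of 1.11 Å at the product end of the path, and the optimised saddle point has an H5-C7 distance of 1.36 Å at the transition state. The forecast of 1.36 Å for H5-C7 came out exactly right, which counts as a hit.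

Move over to the oxygen side. The path closes there with an H8-O1 distance of 0.97 Å at the product end of the path, and the saddle point has an H8-O1 distance of 1.12 Å at the transition state. The forecast of 1.18 Å for H8-O1 came out 0.06 Å too long, which counts as a hit.

The breaking bonds start from an H5-C5 distance of 1.11 Å at the reactant end of the path and an O8-H8 distance of 0.98 Å. Next come an H5-C5 distance of 1.31 Å at the transition state and an O8-H8 distance of 1.29 Å.

That leaves your second question, the look of the transition state. For the progress of the bonds, the bond orders are of Wiberg's kind, in the IAO basis and the charges are IAO charges, at B3LYP-D3(BJ)/def2-SVP. The forming pair shows a bond order of 0.43 for H5-C7 at the transition state and a bond order of 0.53 for H8-O1. The breaking pair shows a bond order of 0.48 for H5-C5 and a bond order of 0.34 for O8-H8. Measured against the two ends, H5-C7 has covered 47% of the way to its product bond order, and H8-O1 has covered 60% of the way to its product bond order. On the other pair, H5-C5 has covered 48% of the way to its product bond order, and O8-H8 has covered 59% of the way to its product bond order. As for the path as a whole, the path runs in one stage. The four forming and breaking bonds have made 53% of their change in bond order on average at the transition state, and the structure has a synchronicity of 0.92 at the transition state. The blind forecast that the transition state would be late does not hold: the saddle point is central.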